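Which bonds are new on the product side of the step below, which are gone, and what molecules stand on its two sides?

The step is `CS[C:6](=[S:2])[O:4][CH2:5][CH2:3]c1ccccc1F>>CS[C:6]([SH:2])=[O:4].Fc1ccccc1[CH:3]=[CH2:5]`, and its left side is one molecule, `CS[C:6](=[S:2])[O:4][CH2:5][CH2:3]c1ccccc1F`: C3 carries a benzene ring with a fluorine atom ortho to the point of attachment, and C6 carries a methylsulfanyl group.

The step drawn here, read from left to right, is a Chugaev elimination.

C3 and C5 form a two-carbon chain between the ring and O4, with C5 a methylene carbon. H3 is one of the two hydrogens on C3. O4 links C5 to C6, and S2 is the sulfur drawn double to C6.

The right side holds two molecules. One is `[CH2:5]=[CH:3]c1ccccc1F`, a fluorinated styrene whose vinyl carbons are C3 and C5. The other is `CS[C:6](=[O:4])[SH:2]`, built on C6, with O4 as its carbonyl oxygen and S2 as a thiol sulfur.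

H3-S2 is the new bond, and it places on sulfur the hydrogen that C3 held. H3-C3 breaks, and C5-O4 breaks. C3-C5 rises to a double bond, O4-C6 rises to a double bond, and C6-S2 drops to a single bond. At the transition state the reacting atoms form a ring of six atoms.

Both reaction energies are taken between the separate, relaxed molecules of the two sides, the reactant side's energy being taken off the product side's; everything here is at B3LYP-D3(BJ)/def2-SVP in the gas phase, the geometries and harmonic frequencies too; in this class one molecule becomes two. For this step the calculation gives a reaction energy of 14.9 kcal/mol in electronic energy and of 9.6 kcal/mol with zero-point energy: its correction is -5.3 kcal/mol. Every vibration keeps some energy even at absolute zero, its zero-point energy; one molecule ends as two, so some vibrations have turned into free motion, and the product side holds less zero-point energy. Taking every class together, over 8,144 computed steps in which one molecule becomes two, none larger than 24 non-hydrogen atoms, the corrections have their median at -3.8 kcal/mol; -5.0 kcal/mol to -2.4 kcal/mol holds four in five; a step of an unknown class can go by this: take 3.8 kcal/mol off its electronic reaction energy, give or take 1.4 kcal/mol. Within the class, over 152 counted steps, the correction has its median at -5.0 kcal/mol; -5.5 kcal/mol to -4.5 kcal/mol holds four of five; this step lies inside that range. The class's rule gives a further step's reaction energy with zero-point energy as its electronic reaction energy less 5.0 kcal/mol, give or take 0.5 kcal/mol (how far that range reaches from its median); both margins are on the correction between the two kinds of energy, neither on the level's own error. This step by the coarser rule: 11.1 kcal/mol, against 9.6 kcal/mol from the calculation, a gap of 1.5 kcal/mol, outside that rule's margin of 1.4 kcal/mol. The class's rule on this step: 14.9 kcal/mol less 5.0 kcal/mol gives 9.9 kcal/mol, 0.3 kcal/mol from the computed 9.6 kcal/mol, inside the class's margin of 0.5 kcal/mol; here the class's rule comes nearer.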